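Start with what sits on the reacting atoms. In `COC(=O)[C:2](C#N)=[N+:4]=[N-:5]` the diazo carbon C2 carries an ester group and a cyano group and is joined through N4 to the terminal nitrogen N5. In `C[CH:7]=[CH2:8]` the alkene carbon C7 bears a methyl group, and C8 is a plain methylene end. The product `COC(=O)[C@@:2]1(C#N)[N:4]=[N:5][CH2:8][C@@H:7]1C` is a five-membered ring. To get there, C2-C7 forms and N5-C8 forms, and C2-N4 and C7-C8 drop to single bonds. C2 ends up with four carbon or nitrogen neighbours, next to the methyl-bearing C7.

How high would a chemist set the climb from the drawings alone? The forecaster reasoned that the ester and cyano groups make the diazo partner electron-poor. It reasoned that the methyl group makes propene a slightly electron-rich alkene. That pairing should give a good orbital match and a fairly easy addition. The forecaster thought that building a quaternary C2 next to the substituted C7 would cost something and push the climb up somewhat. For the energy released, the forecaster argued that trading two pi bonds for two sigma bonds should pay well. It expected some of that gain to go into closing the ring and into the conjugation that the diazo group gives up with its two substituents.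

Now the energies, and first their convention: what follows is electronic energy at ωB97M-V/def2-TZVP on geometries from B3LYP-D3(BJ)/def2-SVP in the gas phase wherever nothing else is named, with each barrier counted from the separated molecules. For the saddle point, whose reacting atoms form a ring of five, the computed result is a barrier of 21.2 kcal/mol in electronic energy above the separated molecules at ωB97M-V/def2-TZVP//B3LYP-D3(BJ)/def2-SVP in the gas phase. On the height of the climb, the blind forecast of 15.0 kcal/mol for the barrier in electronic energy above the separated molecules at ωB97M-V/def2-TZVP//B3LYP-D3(BJ)/def2-SVP in the gas phase came out 6.2 kcal/mol too low. The ring product lies at a -30.0 kcal/mol reaction energy in electronic energy between the separate, relaxed molecules of the two sides at ωB97M-V/def2-TZVP//B3LYP-D3(BJ)/def2-SVP in the gas phase. The blind forecast of -38.0 kcal/mol for the reaction energy in electronic energy between the separate, relaxed molecules of the two sides at ωB97M-V/def2-TZVP//B3LYP-D3(BJ)/def2-SVP in the gas phase came out 8.0 kcal/mol too low.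

That figure for the climb depends on where the count starts. The two partners can settle into a complex on the way, and from that zero the same saddle point shows a barrier of 24.7 kcal/mol in electronic energy above the complex of the two partners at ωB97M-V/def2-TZVP//B3LYP-D3(BJ)/def2-SVP in the gas phase.

The method matters as well. With the geometries kept as they are, the barrier in electronic energy above the separated molecules in the gas phase, always with the saddle point and the minima on both sides as optimised at B3LYP-D3(BJ)/def2-SVP, comes to 15.6 kcal/mol at B3LYP-D3(BJ)/def2-SVP, 18.7 kcal/mol at B3LYP-D3(BJ)/def2-TZVP, 19.8 kcal/mol at M06-2X/6-311+G(d,p), 17.4 kcal/mol at PBE0-D3(BJ)/def2-TZVP and 21.2 kcal/mol at ωB97M-V/def2-TZVP. Taking the triple-zeta version of the geometry's own functional, set against B3LYP-D3(BJ)/def2-SVP, B3LYP-D3(BJ)/def2-TZVP//B3LYP-D3(BJ)/def2-SVP raises the barrier, counted from the separated molecules, by 3.1 kcal/mol, both in electronic energy in the gas phase.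

Finally the medium, which a synthetic chemist will ask about when choosing between a polar and a nonpolar solvent. For the polar case, going from the gas phase to the SMD (solvation model based on density) continuum model of acetonitrile at B3LYP-D3(BJ)/def2-SVP, in electronic energy, moves the barrier, counted from the separated molecules, by 0.5 kcal/mol, which counts as about the same. For the nonpolar case, going from the gas phase to the SMD (solvation model based on density) continuum model of toluene at B3LYP-D3(BJ)/def2-SVP, in electronic energy, moves the barrier, counted from the separated molecules, by 0.0 kcal/mol, which counts as about the same.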